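Two bonds have to change in `C[S-:5].C#CC[N+:9](C)(C)[CH3:4]>>C[S:5][CH3:4].C#CC[N:9](C)C`: S5-C4 forms and C4-N9 breaks.

The left side holds two charged partners. `C[S-:5]` is a small anion: S5 bears the negative formal charge and carries one methyl group. `C#CC[N+:9](C)(C)[CH3:4]` is a cation: N9 bears the positive formal charge and carries four carbon substituents, namely three methyl groups and a three-carbon chain that ends in a carbon-carbon triple bond. A methylene carbon joins that chain to N9. C4 is the carbon of one of the three methyl groups. The two formal charges on the left cancel.

The right side holds two neutral molecules. In `C[S:5][CH3:4]` S5 carries two methyl groups, and C4 is one of them. In `C#CC[N:9](C)C` N9 carries three carbon substituents, two methyl groups and the same chain, with its triple bond as drawn on the left. The methyl group of C4 passes from N9 to S5, and the chain stays out of the list of bonds that change.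

The step drawn here, read from left to right, is a bimolecular nucleophilic substitution at an onium salt by an anion.

The numbers along the path need their setting. The setting, unless another is named: electronic energy, B3LYP-D3(BJ)/ma-def2-SVP (with p functions on hydrogen), a conductor-like polarizable continuum model of acetonitrile, with a barrier measured from the complex of the two partners; the geometries were optimised in that medium too. The charges are IAO charges and the bond orders are of Wiberg's kind, in the IAO basis.

How do S5 and N9 stand around C4, the carbon that the two changing bonds share? 2% into the stretch of the path in which the bonds change, the electronic energy at B3LYP-D3(BJ)/ma-def2-SVP (with p functions on hydrogen) in a conductor-like polarizable continuum model of acetonitrile stands at 9.1 kcal/mol above the complex of the two partners; S5-C4 is 2.85 Å long (bond order 0.06), C4-N9 is 1.55 Å long (0.87).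

Along the path the bonds change in one stage. Where along that stretch does the transition state lie? The transition state is reached at 45% of the stretch of the path in which the bonds change.

How far have the two changing bonds come at that point? Judged by how far the bond changes have come at the transition state, 49% on average (under 40% early, over 60% late), the transition state is central; the per cent of the stretch says where it lies on the way, which is another measure.

How high is that transition state? The calculation gives a barrier of 23.2 kcal/mol in electronic energy above the complex of the two partners at B3LYP-D3(BJ)/ma-def2-SVP (with p functions on hydrogen) in a conductor-like polarizable continuum model of acetonitrile. Beside it stands a barrier of 26.6 kcal/mol in electronic energy above the complex of the two partners at ωB97M-V/def2-TZVP//B3LYP-D3(BJ)/ma-def2-SVP (with p functions on hydrogen) in a conductor-like polarizable continuum model of acetonitrile.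

Now look at S5 and N9 once again, each seen from C4: 95% into the stretch of the path in which the bonds change, the electronic energy at B3LYP-D3(BJ)/ma-def2-SVP (with p functions on hydrogen) in a conductor-like polarizable continuum model of acetonitrile stands at 2.7 kcal/mol above the complex of the two partners; S5-C4 is 1.99 Å long (bond order 0.94), C4-N9 is 2.47 Å long (0.05).

The path goes on beyond the point at 95% of that stretch: the energy there is still 11.3 kcal/mol above the minimum at the product end of the path. The calculation finds a -8.6 kcal/mol reaction energy in electronic energy between the minima at the two ends of the path at B3LYP-D3(BJ)/ma-def2-SVP (with p functions on hydrogen) in a conductor-like polarizable continuum model of acetonitrile.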